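At the reactant end of the path two separate molecules lie side by side: `CC(=O)[CH:9]=[N+:6]=[N-:4]` and `C/[CH:8]=[CH:1]/[N+](=O)[O-]`. In the diazo compound, C9 carries the acetyl group and one hydrogen, is drawn with a double bond to N6, and N6 is drawn with a double bond to the terminal N4; N6 bears the formal positive charge and N4 the formal negative one. In the alkene, C8 carries the methyl group and C1 the nitro group, and a double bond joins the two carbons. The product is `CC(=O)[C@@H:9]1[N:6]=[N:4][C@@H:1]([N+](=O)[O-])[C@@H:8]1C`, a ring of five members built from C9, N6, N4, C1 and C8.

Reading reactants against product gives the list of changes. Two bonds form: C9-C8 is a new bond between the acetyl-bearing carbon and the methyl-bearing carbon, and N4-C1 is a new bond between the terminal nitrogen and the nitro-bearing carbon. C9-N6 drops to a single bond, and C8-C1 drops to a single bond. The formal charges on N6 and N4 are gone in the product. At the transition state the reacting atoms form a ring of five atoms.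

Three questions are open. How high is the climb? Where on the path does the transition state lie? Do the bonds change in a single sweep or in separate phases?

Two conventions are needed for what comes next: the bond orders are of Wiberg's kind, in the IAO basis, and the level is B3LYP-D3(BJ)/def2-SVP in the gas phase and the energies are given in electronic energy, unless something else is named; a barrier is counted from the complex of the two partners.

The place to look at the outset is the pair of gaps that must close, one between the two carbons and one between nitrogen and carbon: at 3% of the stretch of the path in which the bonds change the electronic energy at B3LYP-D3(BJ)/def2-SVP in the gas phase is 9.6 kcal/mol above the complex of the two partners, with C9-C8 at 2.61 Å (bond order 0.07), N4-C1 at 2.67 Å (0.04).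

The next thing to settle is the top of the profile. The calculation gives a barrier in electronic energy above the complex of the two partners at B3LYP-D3(BJ)/def2-SVP in the gas phase that comes to 21.1 kcal/mol. A second treatment on the same geometry yields a barrier in electronic energy above the complex of the two partners at ωB97M-V/def2-TZVP//B3LYP-D3(BJ)/def2-SVP in the gas phase that comes to 22.4 kcal/mol. As for its location, the transition state comes at 43% of the stretch of the path in which the bonds change, and judged by how far the bond changes have come, the transition state is early.

How do the two new bonds progress? In the computed bond orders, C9-C8 reaches half of its change at 45% of the stretch of the path in which the bonds change, and N4-C1 reaches half of its change at 59% of that stretch. On the shape of the whole process, along the path the bonds change in one stage.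

What remains is the product side of the summit, where the same two distances and their bond orders are again the quantities to read: at 74% of the stretch of the path in which the bonds change the electronic energy at B3LYP-D3(BJ)/def2-SVP in the gas phase is 7.1 kcal/mol above the complex of the two partners, with C9-C8 at 1.69 Å (bond order 0.86), N4-C1 at 1.99 Å (0.63).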